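`O=[N+:4]([O-])[C:7]1([C:3](=[O:8])[O-:6])CC(C(F)(F)F)(C(F)(F)F)C1`

Start at the reactant end of the path, with C3-C7 still whole, and accept nothing beyond what the drawing shows: `O=[N+:4]([O-])[C:7]1([C:3](=[O:8])[O-:6])CC(C(F)(F)F)(C(F)(F)F)C1>>[O:8]=[C:3]=[O:6].[O-][N+:4]([O-])=[C:7]1CC(C(F)(F)F)(C(F)(F)F)C1`. The left side holds one anion, `[O:8]=[C:3]([O-:6])[C:7]1([N+:4](=O)[O-])CC(C(F)(F)F)(C(F)(F)F)C1`. C7 is a ring carbon with two groups to watch: the nitro group, attached through N4, and the carboxylate group, attached through C3. C3 carries O8 by a double bond and O6 by a single bond, and O6 bears the negative charge as drawn. N4 bears a positive charge. The ring has four carbons, and one of them carries two trifluoromethyl groups.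

The step drawn here, read from left to right, is a loss of carbon dioxide from a nitroacetate anion.

The right side holds two species, `[O:8]=[C:3]=[O:6]` and `[O-][N+:4]([O-])=[C:7]1CC(C(F)(F)F)(C(F)(F)F)C1`. One bond breaks as drawn, and that bond is C3-C7. O6-C3 rises to a double bond. C7-N4 rises to a double bond, and the nitro group's N=O double bond drops to a single bond. N4 keeps its positive charge, and both of its oxygens now carry a negative charge as drawn. C7 stays in the ring on both sides of the arrow.

The drawing stops there. What the calculation adds needs its terms stated. The setting, unless another is named: electronic energy, B3LYP-D3(BJ)/ma-def2-SVP (with p functions on hydrogen), a conductor-like polarizable continuum model of water, with a barrier measured from the minimum at the reactant end of the path; the geometries were optimised in that medium too. Bond orders are Wiberg bond orders in the IAO basis.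

Hold the eye on C3-C7, the bond that breaks. What are its length and bond order on the climb, and what energy has been spent there? Once 27% of the stretch of the path in which the bonds change lies behind, the electronic energy at B3LYP-D3(BJ)/ma-def2-SVP (with p functions on hydrogen) in a conductor-like polarizable continuum model of water has come to 7.7 kcal/mol above the minimum at the reactant end of the path; C3-C7 measures 1.91 Å (bond order 0.58).

Keep to C3-C7. At what place on the stretch does this bond reach half of its change? C3-C7 reaches half of its change at 44% of the stretch of the path in which the bonds change.

Now the saddle point itself. Where does the transition state lie? The transition state is reached at 66% of that stretch. How high does it stand? The calculation gives a 13.0 kcal/mol barrier in electronic energy above the minimum at the reactant end of the path at B3LYP-D3(BJ)/ma-def2-SVP (with p functions on hydrogen) in a conductor-like polarizable continuum model of water. Beside it stands a 16.3 kcal/mol barrier in electronic energy above the minimum at the reactant end of the path at ωB97M-V/def2-TZVP//B3LYP-D3(BJ)/ma-def2-SVP (with p functions on hydrogen) in a conductor-like polarizable continuum model of water.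

Is that transition state early or late by the breaking bond? Early or late is judged here by the bond order: the breaking bond has come 75% of its way at the transition state (early under 40%, late over 60%), which makes it late; the place on the way, in per cent of the stretch, is a second measure. Along the path the bonds change in one stage.

One more look at C3-C7. What is left of this bond further along? Once 76% of the stretch of the path in which the bonds change lies behind, the electronic energy at B3LYP-D3(BJ)/ma-def2-SVP (with p functions on hydrogen) in a conductor-like polarizable continuum model of water has come to 12.7 kcal/mol above the minimum at the reactant end of the path; C3-C7 measures 2.39 Å (bond order 0.14). The point at 76% of that stretch is not the path's end: its energy stands 3.9 kcal/mol above the minimum at the product end of the path. For the whole step, the computed figure is an 8.8 kcal/mol reaction energy in electronic energy between the minima at the two ends of the path at B3LYP-D3(BJ)/ma-def2-SVP (with p functions on hydrogen) in a conductor-like polarizable continuum model of water.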